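`[Pd+:5]([c:4]1n2c(ccc1)cc(c2)C(N[C@@H]1C2CCN(CC2)C1)=O)(<-[OH:3][B-:2](O)([c:1]1ccc(cc1)F)O)<-[P:6](C(C)(C)C)(C)C(C)(C)C`

The fluorophenyl ring hangs on B2 through C1, while the indolizine ring sits on Pd5 through C4. You asked what it costs to bring both rings onto the metal, and the answer starts with this drawing: `[Pd+:5]([c:4]1n2c(ccc1)cc(c2)C(N[C@@H]1C2CCN(CC2)C1)=O)(<-[OH:3][B-:2](O)([c:1]1ccc(cc1)F)O)<-[P:6](C(C)(C)C)(C)C(C)(C)C>>[Pd:5](<-[P:6](C(C)(C)C)(C)C(C)(C)C)([c:4]1cccc2cc(C(=O)N[C@H]3CN4CCC3CC4)cn12)(<-[OH:3][B:2](O)O)[c:1]1ccc(cc1)F`

The drawing shows a transmetalation from a bound boronate. C1 leaves B2 for Pd5. The drawing leaves it out, but C1 bridges B2 and Pd5 from the start. The phosphine is di-tert-butylmethylphosphine, bound through P6. Pd5 carries the positive charge and holds C4, P6 and O3, while B2 carries the negative charge and holds O3, its hydroxy groups and C1. The neural network potential OrbMol v2 yielded both energies and geometries.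

A forecaster looked at this drawing and reasoned that C1 already leaned onto Pd5 opposite the phosphine, so little reorganization was needed for the ring of Pd5, O3, B2 and C1 to shift the aryl across. The forecaster took the anionic boron to hold an electron-rich carbon bond, polarized toward the electrophilic cationic metal, and therefore anticipated a low barrier. Some cost remained in that reasoning, as the aryl had to go opposite a strongly donating phosphine and the small ring carried strain, while the tert-butyl groups added only mild crowding with the fluoroaryl ring turned roughly perpendicular to the coordination plane. For the overall change, the forecaster saw an internal ion pair collapsing in the gas phase to a neutral diaryl palladium complex holding neutral boric acid loosely through O3. A strong metal-aryl bond and the planar boron with its oxygen donors counted as gains, the forecaster judged, though the aryl's place opposite phosphine and the weakly held boric acid gave part of them back. A clearly downhill step then seemed likely, and with it a saddle point somewhat early to central, with the distance from Pd5 to C1 already near bonding and the bond from C1 to B2 only moderately stretched.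

Now for the calculation. The potential approximates ωB97M-V with def2-TZVPD. Take the bonds that change first, along with the arrangement around the metal. Around Pd5, C1 faces P6 and O3 faces C4 at the saddle point. In the form it leaves Pd5-C1 is 2.30 Å, at the saddle point 2.12 Å, in the form it reaches 2.03 Å. On the forming bond at the transition state the forecaster said 2.22 Å, which is 0.10 Å too long. C1-B2 is 1.65 Å in the form it leaves and 2.00 Å in the transition state. For the breaking bond at the transition state the forecast stood at 1.85 Å, 0.15 Å too short. Then look at what surrounds those bonds. The sum of the three oxygen-boron-oxygen angles at B2 is 329° in the form it leaves, 343° at the saddle and 360° in the form it reaches. The angle C4-Pd5-C1 goes from 100° in the form it leaves to 89° at the saddle point and to 84° in the form it reaches. Pd5-O3 is 2.12 Å in the form it leaves and 2.15 Å at the transition state. Pd5-P6 is 2.29 Å in the form it leaves, 2.35 Å in the transition structure and 2.42 Å in the form it reaches. Pd5-C4 stays at 1.98 Å throughout. Only this step of the coupling was computed, starting from the bound boronate.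

Now for the cost you asked about. Numbers mean gas-phase electronic energy, counted from the starting minimum, if nothing else is said. The computation returns a barrier of 10.4 kcal/mol in electronic energy. The path started from one starting conformer. For the barrier in electronic energy the guess stood at 8.0 kcal/mol, 2.4 kcal/mol too low. Alongside it stands 9.5 kcal/mol as the free energy of activation at 298 K (low modes after Grimme). The step ends 8.6 kcal/mol below its start in electronic energy. The free energy of the step at 298 K comes to -8.8 kcal/mol. The same path gives 19.0 kcal/mol in electronic energy for the reverse step. The guess for end minus start in electronic energy, -16.0 kcal/mol, was 7.4 kcal/mol too low.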